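`N#C[CH:8]=[CH2:9].O=[N+]([O-])c1ccc([C:7](=[O:6])[O:10][OH:3])cc1`

One swap: the group on C8 is cyano in `C=CC#N` and trifluoroacetyl in `C=CC(=O)C(F)(F)F`, and both members react with `O=C(OO)c1ccc([N+](=O)[O-])cc1`. The cyano member as drawn: `N#C[CH:8]=[CH2:9].O=[N+]([O-])c1ccc([C:7](=[O:6])[O:10][OH:3])cc1>>N#C[C@H:8]1[CH2:9][O:3]1.O=[N+]([O-])c1ccc([C:7]([OH:6])=[O:10])cc1`. Reading it off, O3 ends up bonded to both C9 and C8, closing the ring of `N#C[C@H:8]1[CH2:9][O:3]1`, H3 moves from O3 to O6, and O3-O10 breaks, leaving `O=C(O)c1ccc([N+](=O)[O-])cc1`. The trifluoroacetyl member closes the same way to `O=C([C@H:8]1[CH2:9][O:3]1)C(F)(F)F`. So the changed group sits directly on C8, an atom that gains a bond.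

Open points: how high is the barrier in each member, and what goes on at C8 and C9 at the transition state?

A note to self: read every energy as electronic energy at ωB97M-V/def2-TZVP on geometries from B3LYP-D3(BJ)/def2-SVP in the gas phase unless the sentence names something else, and every barrier as measured from the separated molecules. Barrier next: from the cyano member to the trifluoroacetyl member the barrier in electronic energy above the separated molecules at ωB97M-V/def2-TZVP//B3LYP-D3(BJ)/def2-SVP in the gas phase goes down by 1.9 kcal/mol, from 29.3 kcal/mol to 27.4 kcal/mol.

Now the transition states, one bond at a time, with a second note to self: the charges are IAO charges and the bond orders are of Wiberg's kind, in the IAO basis, at B3LYP-D3(BJ)/def2-SVP. Start at the changed carbon. Where does C8-O3 stand beside the other new bond on O3, C9-O3? At the transition state of the cyano member, C8-O3 is less advanced than C9-O3, and at the transition state of the trifluoroacetyl member, C8-O3 is less advanced than C9-O3.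

Next O3-O10, the bond between the two oxygens, set against C8-O3. O3-O10 is further along than C8-O3 at the transition state of the cyano member, and O3-O10 is further along than C8-O3 at the transition state of the trifluoroacetyl member. For the cyano member there is also a direct check of O3-O10 on C9-O3: C9-O3 and O3-O10 are about equally far along at the transition state of the cyano member.

Then the hydrogen transfer. How do O3-H3 and H3-O6 compare within each member? At the transition state of the cyano member, H3-O6 and O3-H3 are about equally far along, and at the transition state of the trifluoroacetyl member, H3-O6 and O3-H3 are about equally far along. And the transfer set against C9-O3? At the transition state of the cyano member, C9-O3 is further along than O3-H3, and C9-O3 is further along than O3-H3 at the transition state of the trifluoroacetyl member.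

On the position along the path, the transition state is early in both members. Side by side, the two members are about the same in the share of its change in bond order that C9-O3 has made, the share of its change in bond order that C8-O3 has made, the share of its change in bond order that H3-O6 has made, the share of its change in bond order that O3-H3 has made, the share of its change in bond order that O3-O10 has made, the charge on C9, the charge on O3, the charge on H3, the charge on O10 and the charge on O6, all at the transition state. The charge on C8 gets its own line: the charge on C8 at the transition state of the trifluoroacetyl member, -0.16 e, is more negative than that at the transition state of the cyano member, -0.13 e.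

Where does the step end? The reaction energy in electronic energy between the separate, relaxed molecules of the two sides at ωB97M-V/def2-TZVP//B3LYP-D3(BJ)/def2-SVP in the gas phase for the cyano member, -45.9 kcal/mol, and that for the trifluoroacetyl member, -46.5 kcal/mol, are about the same.

Back to the barrier for one last look: the barrier in electronic energy above the separated molecules at B3LYP-D3(BJ)/def2-SVP in the gas phase for the cyano member, 16.3 kcal/mol, is higher than that for the trifluoroacetyl member, 15.0 kcal/mol.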